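Reading the step as drawn, `COC[C@H:1]1[O:2][O:4][O:5][C@@H:7]1C>>C/[CH:7]=[O+:5]/[O-:4].COC[CH:1]=[O:2]`, I start with what hangs on the two ring carbons: C1 carries a methoxymethyl group and one hydrogen, and C7 carries a methyl group and one hydrogen. As drawn, from left to right, this step is a cycloreversion of a primary ozonide to a carbonyl oxide and a carbonyl compound.

The reactant is a five-membered ring, made up of the two carbons C1 and C7 and the three oxygens O2, O4 and O5. The oxygens form an unbroken chain, O2 joined to O4 and O4 joined to O5, with O2 on C1 and O5 on C7, and C1 and C7 are joined directly. Every ring bond is drawn single, and both ring carbons are drawn as stereocentres. The ether oxygen of the methoxymethyl group stands one carbon away from C1, outside the ring, and no bond to it changes in this step. The same goes for the methyl group on C7.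

Two ring bonds break: C7-C1, the carbon-carbon bond, and O4-O2, the bond between the oxygen on C1 and the middle oxygen of the chain. The ring opens at those two places and gives two separate molecules, neither of which contains a ring. C7-O5 rises to a double bond, and O2-C1 rises to a double bond. The piece from C1 is the aldehyde `COC[CH:1]=[O:2]`: C1 now bears a double bond to O2, its hydrogen and the methoxymethyl group, and it is a stereocentre no longer. The piece from C7 is `C/[CH:7]=[O+:5]/[O-:4]`: C7 now bears a double bond to O5, its hydrogen and the methyl group. O5 carries a formal positive charge, and O4, now the end atom, carries a formal negative charge.

Both barriers count from the reactant at its lowest located minimum, at B3LYP-D3(BJ)/def2-SVP, with geometries and harmonic frequencies of that level, as an ideal gas at 298.15 K and 1 atm; in this class one molecule passes through the saddle point. Added here are the changes in zero-point energy and thermal enthalpy and the entropy term, which is minus the temperature times the change in entropy. 15.8 kcal/mol in electronic energy, 13.5 kcal/mol in free energy: a correction of -2.3 kcal/mol. The entropy term alone comes to -0.4 kcal/mol: a single molecule keeps its translation and nearly all its rotation on the way to the saddle point. In the 32 reactions counted for this class the median correction is -2.1 kcal/mol, four in five from -2.5 kcal/mol to -1.6 kcal/mol; here it lies inside that range. For a further reaction of the class: its electronic barrier less 2.1 kcal/mol, margin 0.5 kcal/mol: enough in at least four of five counted reactions. 15.8 kcal/mol less 2.1 kcal/mol leaves 13.7 kcal/mol; computed: 13.5 kcal/mol; the gap, 0.2 kcal/mol, lies inside the margin.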